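In `C[C:2](C)=[S+:8][O-:5].C[C:9]#[C:6]c1cccc(F)c1>>C[C:2]1(C)[S:8][O:5][C:6](c2cccc(F)c2)=[C:9]1C`, the carbon C2 of the sulfine carries two methyl groups and is bonded to S8, which bears O5. On the alkyne, C6 bears a phenyl ring with fluorine in the meta position, and C9 bears a methyl group. As drawn, from left to right, this step is a 1,3-dipolar cycloaddition of a sulfine (a thiocarbonyl oxide) to an alkyne. Two bonds form, C2-C9 and O5-C6, and C2-S8 drops to a single bond. The drawn product has a five-membered ring of C2, S8, O5, C6 and C9, with a double bond between C6 and C9.

From the structures one would expect the two methyl groups on C2 to raise the barrier somewhat as the two centres approach. The forecaster reasoned that bending the linear triple bond would cost energy. The forecaster judged sulfines to be weaker dipoles than nitrile oxides. For the whole step the forecaster expected two new sigma bonds to replace two pi bonds, one of them a weak carbon-sulfur pi bond. The forecaster thought that conjugation of the new ring double bond with the aryl ring would add to the gain, and it expected the weak sulfur-oxygen single bond to temper that gain. The forecaster concluded that the step would run downhill.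

What follows is electronic energy at ωB97M-V/def2-TZVP on geometries from B3LYP-D3(BJ)/def2-SVP in the gas phase wherever nothing else is named, with each barrier counted from the separated molecules. For the saddle point of this step the calculation gives a barrier in electronic energy above the separated molecules at ωB97M-V/def2-TZVP//B3LYP-D3(BJ)/def2-SVP in the gas phase that comes to 26.3 kcal/mol. The blind forecast of 22.0 kcal/mol for the barrier in electronic energy above the separated molecules at ωB97M-V/def2-TZVP//B3LYP-D3(BJ)/def2-SVP in the gas phase lies 4.3 kcal/mol under the calculated value.

The same saddle point also shows a barrier in electronic energy above the complex of the two partners at ωB97M-V/def2-TZVP//B3LYP-D3(BJ)/def2-SVP in the gas phase that comes to 29.8 kcal/mol. How far apart do the two zeros lie on the level of the geometries? Counted from the complex of the two partners the barrier in electronic energy at B3LYP-D3(BJ)/def2-SVP in the gas phase is 6.0 kcal/mol higher than counted from the separated molecules. One caution: in a basis of this size each partner borrows the other's basis functions once the two are close, which lowers the complex and the transition state by a few kcal/mol against the separated molecules (basis-set superposition).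

The next question is the level of theory, with the structures left as they stand. Keeping the structures of the saddle point and of the minima on both sides as B3LYP-D3(BJ)/def2-SVP gave them, the barrier in electronic energy above the separated molecules in the gas phase is 16.4 kcal/mol at B3LYP-D3(BJ)/def2-SVP, 26.3 kcal/mol at B3LYP/6-31G(d), 20.4 kcal/mol at M06-2X/6-31G(d), 27.5 kcal/mol at M06-2X/def2-TZVP and 26.3 kcal/mol at ωB97M-V/def2-TZVP. Of the shifts, going from B3LYP-D3(BJ)/def2-SVP to B3LYP/6-31G(d)//B3LYP-D3(BJ)/def2-SVP, in electronic energy in the gas phase, raises the barrier, counted from the separated molecules, by 9.9 kcal/mol. Likewise, going from B3LYP-D3(BJ)/def2-SVP to M06-2X/6-31G(d)//B3LYP-D3(BJ)/def2-SVP, in electronic energy in the gas phase, raises the barrier, counted from the separated molecules, by 4.0 kcal/mol. In the same way, going from B3LYP-D3(BJ)/def2-SVP to M06-2X/def2-TZVP//B3LYP-D3(BJ)/def2-SVP, in electronic energy in the gas phase, raises the barrier, counted from the separated molecules, by 11.0 kcal/mol.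

The step leads to the ring. The geometry search ends on a -48.5 kcal/mol reaction energy in electronic energy between the minima at the two ends of the path at B3LYP-D3(BJ)/def2-SVP in the gas phase. The step also shows a -41.4 kcal/mol reaction energy in electronic energy between the minima at the two ends of the path at ωB97M-V/def2-TZVP//B3LYP-D3(BJ)/def2-SVP in the gas phase. The calculation adds a -44.9 kcal/mol reaction energy in electronic energy between the separate, relaxed molecules of the two sides at ωB97M-V/def2-TZVP//B3LYP-D3(BJ)/def2-SVP in the gas phase. The blind forecast of -38.0 kcal/mol for the reaction energy in electronic energy between the separate, relaxed molecules of the two sides at ωB97M-V/def2-TZVP//B3LYP-D3(BJ)/def2-SVP in the gas phase lies 6.9 kcal/mol over the calculated value.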